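`O1[C@@]([C:8](=O)[O-:6])(Cc2ccc(OCCc3c(oc(-c4ccccc4)n3)C)cc2)C=CC=C1.C[CH2:2][Br:1]`

Two bonds are at stake, O6-C2 and C2-Br1, in the reaction as drawn: `O1[C@@]([C:8](=O)[O-:6])(Cc2ccc(OCCc3c(oc(-c4ccccc4)n3)C)cc2)C=CC=C1.C[CH2:2][Br:1]>>o1c(C)c(nc1-c1ccccc1)CCOc1ccc(C[C@]2([C:8](=O)[O:6][CH2:2]C)OC=CC=C2)cc1.[Br-:1]`. O6-C2 forms between an oxygen of the carboxylate group of the substrate and the methylene carbon of the bromoethane, and C2-Br1 breaks. The formal negative charge stands on O6 in the substrate and on Br1 in the products, and the organic product is an ethyl ester.

The step is a substitution of halide by a carboxylate.

How high is the barrier of this one saddle point, to which kind of energy does that height belong, and from which zero is it counted?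

To fix the terms, barriers start from the isolated molecules, as gas-phase electronic energy, unless noted. A neural network potential named OrbMol v2 produced energies and geometries. On this footing this step has a barrier of 2.2 kcal/mol, in electronic energy, above the separated molecules. One initial conformer stands behind the barrier.

What does the kind of energy do to that figure? The calculation goes from the bare electronic energy to free energy, with the low modes treated after Grimme. That treatment counts each vibration as something between a plain oscillator and a free rotor, closer to the rotor the softer the vibration. Now the number itself: on the scale of free energy (1 atm, 298 K, low modes after Grimme), the barrier counted from the separate molecules stands 13.0 kcal/mol above its value in electronic energy. Quoted this way, the step has a barrier of 15.2 kcal/mol, in free energy, above the separated molecules.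

Does the zero matter as well? The substrate and the bromoethane can be taken apart from each other, or as a pair in contact, at the minimum that the two form. For the pair in contact, the step has a barrier of 15.1 kcal/mol, in electronic energy, above the complex of the two partners. Counting from the complex of both partners instead of the isolated molecules adds 12.9 kcal/mol to the electronic barrier. Beside it stands a barrier of 16.1 kcal/mol, in free energy, above the complex of the two partners. The potential was trained to match ωB97M-V/def2-TZVPD.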